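`CC(=O)/[CH:3]=[N+:5](/C)[O-:6].CO/[CH:8]=[CH:9]/C>>CO[C@H:8]1[C@@H:3](C(C)=O)[N:5](C)[O:6][C@@H:9]1C`

`CC(=O)/[CH:3]=[N+:5](/C)[O-:6].CC/[CH:8]=[CH:9]/C>>CC[C@H:8]1[C@@H:3](C(C)=O)[N:5](C)[O:6][C@@H:9]1C`

Each of the two reactions drawn here, read from left to right, is a 1,3-dipolar cycloaddition of a nitrone to an alkene.

What stays the same in both: the nitrone, the methyl end of the alkene, and the way the two partners join. The nitrone carries an acetyl group on C3, which is double-bonded to N5; N5 bears a methyl group and a formal positive charge, and O6 on N5 holds the formal negative charge. The alkene has its double bond between C8 and C9, and C9 carries a methyl group in both members. Two bonds form: C3-C8 closes one side and O6-C9 the other. C3-N5 drops to a single bond, and so does C8-C9. No bond breaks as drawn. The one change is the group on C8. The methoxy member has a methoxy group there, bonded through its oxygen; the ethyl member has an ethyl group, bonded through its methylene carbon. The varied group sits directly on an atom that gains a new bond. Each product is a neutral saturated five-membered ring running N5, O6, C9, C8, C3, with the acetyl group on C3, methyl groups on N5 and C9, and the varied group on C8.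

One set of geometries, from B3LYP-D3(BJ)/def2-SVP, serves both levels; no lower barrier is named where the two lie within 1.0 kcal/mol; the numbers compared are electronic energies in the gas phase; both members' barriers are counted from the separated molecules. Each member's transition state is the endo one; the exo paths are not compared here. Endo and exo go by the alkene's methyl group here, and not by the group that is varied.

The methoxy member's barrier stands at 23.4 kcal/mol and the ethyl member's at 21.8 kcal/mol at B3LYP/def2-SVP: the two lie 1.6 kcal/mol apart, and the ethyl member has the lower barrier.

At B3LYP-D3(BJ)/def2-SVP one finds a barrier of 13.4 kcal/mol for the methoxy member and of 10.9 kcal/mol for the ethyl member; the ethyl member's is the lower by 2.5 kcal/mol.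

The barriers move by -10.0 kcal/mol for the methoxy member and by -10.9 kcal/mol for the ethyl member between B3LYP/def2-SVP and B3LYP-D3(BJ)/def2-SVP; the gap between the two, counted as the ethyl member's barrier less the methoxy member's, changes from -1.6 kcal/mol to -2.5 kcal/mol, by 0.9 kcal/mol.

Across 348 counted pairs of 443 reactions in this class, 8.8 kcal/mol is the median size of a barrier's move and 0.5 kcal/mol that of a gap's; eight of ten gaps move by 0.9 kcal/mol or less; of the 245 pairs whose gap is called at B3LYP/def2-SVP, the order at B3LYP-D3(BJ)/def2-SVP is the same in 228, the reverse in none and too close to call in 17; this pair is one of those counted.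

Should a further pair of this class come up, the gap at B3LYP/def2-SVP carries over to B3LYP-D3(BJ)/def2-SVP as it is, within 0.9 kcal/mol in eight cases of ten; the barriers themselves move at least twice as far: 8.8 kcal/mol in the median against 0.5 kcal/mol; the 0.9 kcal/mol comes from the spread of the gaps' moves and says nothing of the error of either level.

Worked on this pair: a move of 0.9 kcal/mol, within the allowance of 0.9 kcal/mol; the pair's order holds: the ethyl member has the lower barrier at B3LYP/def2-SVP and at B3LYP-D3(BJ)/def2-SVP.

How often such an estimate holds was counted on some computed cases of the class; for further cases it may hold less often.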